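Question: in `C[C:8](C)=[C:7]=O.C[C:4]1=[CH:5]C1>>C[C:8]1(C)[C:7](=O)[C@@H:5]2C[C@:4]12C`, where C8-C4 and C7-C5 have to be made and no bond has to be broken outright, what does each reacting atom carry, and what does the barrier of the step come to?

The step drawn here, read from left to right, is a [2+2] cycloaddition of a ketene with an alkene to a cyclobutanone.

The ketene `C[C:8](C)=[C:7]=O` is a chain of three atoms, C8, C7 and oxygen, joined by two adjacent double bonds. C8 bears two methyl groups and no hydrogen, and C7 bears the oxygen and no other substituent. The alkene `C[C:4]1=[CH:5]C1` is a cyclopropene, a three-membered ring of C4, C5 and one methylene carbon, with the double bond between C4 and C5. C4 bears a methyl group and C5 bears one hydrogen, and each of the two is also bonded to the methylene carbon.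

C8-C4 forms between the methyl-bearing carbon of the ketene and the methyl-bearing carbon of the ring. C7-C5 forms between the carbon bonded to oxygen and the carbon bearing hydrogen. C8-C7 drops to a single bond, and C5-C4 drops to a single bond. The double bond from C7 to oxygen stands in the product as it stands in the ketene.

New in `C[C:8]1(C)[C:7](=O)[C@@H:5]2C[C@@:4]21C` is a four-membered ring of C8, C7, C5 and C4, fused along C5-C4 to the three-membered ring of the alkene. C8 and C4 are now quaternary carbons, C7 is a ketone carbon, and C4 and C5 are drawn as stereocentres.

Gas phase, electronic energies, barriers from the separated molecules; the geometries come from B3LYP-D3(BJ)/def2-SVP.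

From B3LYP-D3(BJ)/def2-SVP to ωB97M-V/def2-TZVP this step's barrier goes from 11.8 kcal/mol to 17.1 kcal/mol: by +5.3 kcal/mol.

Its class, 86 steps computed alike, has a median of +5.5 kcal/mol for that change, with eight of ten from +4.8 kcal/mol to +6.7 kcal/mol: this step lies inside that span.

The barrier at B3LYP-D3(BJ)/def2-SVP with the class's median added came within 1.2 kcal/mol of the barrier at ωB97M-V/def2-TZVP in eight of ten or more of these steps: allow for as much on a next step of the class.

Held against this step: the sum, 17.3 kcal/mol, lies 0.2 kcal/mol from the barrier at ωB97M-V/def2-TZVP, 17.1 kcal/mol: inside the allowance.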